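Hydrogen loss from a ring, one group changed. The drawings come first: `C[C:7]1=[C:9](O[Si](C)(C)C)[CH2:4][CH:3]=[CH:2][CH2:1]1` and `C[C:7]1=[C:9](c2cc(F)cc(F)c2)[CH2:4][CH:3]=[CH:2][CH2:1]1` are both six-membered rings with two double bonds. In both, C7 carries a methyl group and C9 carries the group that varies: trimethylsiloxy in one member, 3,5-difluorophenyl in the other. C9 is double-bonded to C7 and singly bonded to C4, and C7 is bonded to C1. H1 sits on C1 and H4 on C4. So C1-H1 and H4-C4 break, H4-H1 forms, and the ring ends as a benzene ring. For the trimethylsiloxy member, the labelled reaction is `C[Si](C)(C)O[C:9]1=[C:7](C)[CH2:1][CH:2]=[CH:3][CH2:4]1>>C[Si](C)(C)O[c:9]1[c:7](C)[cH:1][cH:2][cH:3][cH:4]1.[H][H]`. The varied group stands on neither carbon that gives up a hydrogen: it sits right next to C4 and two bonds away from C1.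

From these structures the forecaster pictured a polarized transition state with one hydrogen leaving in a hydridic sense. It reasoned that the oxygen of the trimethylsiloxy group would enrich the double bond at the adjacent position. It thought that this would support the hydridic character of the hydrogen leaving from the neighbouring carbon. The forecaster judged that the fluorines of the 3,5-difluorophenyl group would pull density away from the ring and disfavour that polarized transition state. The forecaster concluded that the trimethylsiloxy member would have the lower barrier, and it guessed a gap between the two.

Barriers are counted from the reactant at its lowest located minimum; unless something else is named they are given in electronic energy, in the gas phase, at ωB97M-V/def2-TZVP//B3LYP-D3(BJ)/def2-SVP. The blind forecast that the trimethylsiloxy member would have the lower barrier does not hold: the barrier in electronic energy above the reactant at its lowest located minimum at ωB97M-V/def2-TZVP//B3LYP-D3(BJ)/def2-SVP in the gas phase for the 3,5-difluorophenyl member, 49.2 kcal/mol, is lower than that for the trimethylsiloxy member, 51.1 kcal/mol. On the size of the gap, the blind forecast of 1.5 kcal/mol for the gap by which the trimethylsiloxy member would lie below the other, both barriers taken in electronic energy above the reactant at its lowest located minimum at ωB97M-V/def2-TZVP//B3LYP-D3(BJ)/def2-SVP in the gas phase, came out 3.4 kcal/mol too large. With the group on C9 changed from trimethylsiloxy to 3,5-difluorophenyl, the barrier in electronic energy above the reactant at its lowest located minimum at ωB97M-V/def2-TZVP//B3LYP-D3(BJ)/def2-SVP in the gas phase of the 3,5-difluorophenyl member lies 1.9 kcal/mol below that of the trimethylsiloxy member.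

Now the two transition states. The bond orders are of Wiberg's kind, in the IAO basis and the charges are IAO charges, at B3LYP-D3(BJ)/def2-SVP. Start with H4-C4, at the carbon beside C9, and set C1-H1 next to it. At the transition state of the trimethylsiloxy member, C1-H1 and H4-C4 are about equally far along, and C1-H1 and H4-C4 are about equally far along at the transition state of the 3,5-difluorophenyl member. As for the place of the saddle point on the path, the transition state is central in both members. For the other reacting atoms and the evenness of the bond changes, the two members are about the same in the mean share of their change in bond order that the three forming and breaking bonds have made, the charge on H4, the charge on C1, the charge on H1 and the synchronicity, all at the transition state. What differs sits on C4, the ring carbon bonded to C9: the charge on C4 at the transition state of the 3,5-difluorophenyl member, -0.15 e, is more positive than that at the transition state of the trimethylsiloxy member, -0.18 e.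

Where the step ends goes in the notes too: the reaction energy in electronic energy between the separate, relaxed molecules of the two sides at ωB97M-V/def2-TZVP//B3LYP-D3(BJ)/def2-SVP in the gas phase for the trimethylsiloxy member, 2.0 kcal/mol, and that for the 3,5-difluorophenyl member, 1.8 kcal/mol, are about the same. One more comparison of the two barriers closes these notes: the barrier in electronic energy above the reactant at its lowest located minimum at B3LYP-D3(BJ)/def2-SVP in the gas phase for the 3,5-difluorophenyl member, 45.2 kcal/mol, is lower than that for the trimethylsiloxy member, 47.5 kcal/mol.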